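`CC/[N:4]=[C:3](\C)[O:7][C:2](=O)c1ccc(F)cc1`

If the aryl ring on C2 swaps a fluorine opposite its point of attachment for a chlorine right beside it, what happens to the barrier of this acyl shift from oxygen to nitrogen?

Let us start with what the drawings show. The 4-fluorophenyl member is `CC/[N:4]=[C:3](\C)[O:7][C:2](=O)c1ccc(F)cc1>>CC[N:4]([C:3](C)=[O:7])[C:2](=O)c1ccc(F)cc1`, and the 2-chlorophenyl member is `CC/[N:4]=[C:3](\C)[O:7][C:2](=O)c1ccccc1Cl>>CC[N:4]([C:3](C)=[O:7])[C:2](=O)c1ccccc1Cl`. In both, C2 is a carbonyl carbon: it carries a doubly bonded oxygen and the aryl ring, and it is joined through O7 to C3. C3 bears a methyl group and a double bond to N4, and N4 bears an ethyl group. In the step, the N4-C2 bond forms and the O7-C2 bond breaks. C3-O7 rises to a double bond, and C3-N4 drops to a single bond.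

The change lies in the aryl group on C2, an atom that both gains and loses a bond. The halogen itself stands on none of the reacting atoms.

What might one reason from the structures alone? The forecaster reasoned that the attack of N4 on C2 would set the barrier. The barrier should then depend on how electrophilic C2 would be. The 4-fluorophenyl ring was expected to stay coplanar with the carbonyl and to stabilize the reactant. Its fluorine should activate C2 only slightly on balance. The chlorine beside the carbonyl should twist the ring out of the carbonyl plane and should pull electron density from C2. The forecaster argued that both effects would raise the reactant relative to the transition state. The forecaster judged that the chlorine would add only a small penalty at the transition state. It concluded that the 2-chlorophenyl member would have the lower barrier, and it guessed a size for the gap.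

Energies are given in electronic energy at ωB97M-V/def2-TZVP//B3LYP-D3(BJ)/def2-SVP in the gas phase and a barrier is counted from the reactant at its lowest located minimum, unless something else is named. The blind forecast that the 2-chlorophenyl member would have the lower barrier holds: the barrier in electronic energy above the reactant at its lowest located minimum at ωB97M-V/def2-TZVP//B3LYP-D3(BJ)/def2-SVP in the gas phase for the 4-fluorophenyl member, 22.0 kcal/mol, is higher than that for the 2-chlorophenyl member, 17.9 kcal/mol. On the size of the gap, the blind forecast of 2.0 kcal/mol for the gap by which the 2-chlorophenyl member would lie below the other, both barriers taken in electronic energy above the reactant at its lowest located minimum at ωB97M-V/def2-TZVP//B3LYP-D3(BJ)/def2-SVP in the gas phase, came out 2.1 kcal/mol too small. Stated from one member to the other, the barrier in electronic energy above the reactant at its lowest located minimum at ωB97M-V/def2-TZVP//B3LYP-D3(BJ)/def2-SVP in the gas phase of the 4-fluorophenyl member lies 4.1 kcal/mol above that of the 2-chlorophenyl member.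

Now look at each transition state. By bond order is meant the Wiberg bond order in the IAO basis, at B3LYP-D3(BJ)/def2-SVP. The aryl group sits on C2. The bonds to ask about are the two at that carbon, N4-C2 and O7-C2. The two members are about the same in the N4-C2 distance, the O7-C2 distance, the mean share of their change in bond order that the two forming and breaking bonds have made and the synchronicity, all at the transition state. Inside the 4-fluorophenyl member, O7-C2 and N4-C2 are about equally far along at the transition state of the 4-fluorophenyl member. Along the reaction path, the transition state is central in both members.

Next, consider where the step ends. The products are `CCN(C(C)=O)C(=O)c1ccc(F)cc1` and `CCN(C(C)=O)C(=O)c1ccccc1Cl`. Here the reaction energy in electronic energy between the reactant and the product, each at its lowest located minimum at ωB97M-V/def2-TZVP//B3LYP-D3(BJ)/def2-SVP in the gas phase for the 2-chlorophenyl member, -17.8 kcal/mol, is lower than that for the 4-fluorophenyl member, -13.7 kcal/mol.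

You may also ask how far the effect hangs on the method. For that, the barrier in electronic energy above the reactant at its lowest located minimum at B3LYP-D3(BJ)/def2-SVP in the gas phase for the 2-chlorophenyl member, 16.4 kcal/mol, is lower than that for the 4-fluorophenyl member, 20.9 kcal/mol.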